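How high is the barrier of the reaction `Fc1cccc(CC[S@@H+:4][SiH2-:9])c1>>Fc1cccc(CC[S:4][SiH3:9])c1`, and which of its possible values is meant by "the barrier"?

Si9-H4 has to form and S4-H4 has to break. S4 carries a formal positive charge and Si9 a formal negative charge, and S4-Si9 joins the two on both sides of the arrow. Both formal charges are gone in the product, where Si9 bears three hydrogens, the former H4 among them. The fluorinated ring and the two-carbon chain on S4 are drawn alike on both sides.

The step drawn here, read from left to right, is a shift of a hydrogen from sulfur to silicon in the Lewis adduct of a silylene with a single thiol molecule, the second half of the insertion into the S-H bond, computed in the gas phase.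

Three things are open. How high does the saddle point stand above the reactant? How far does that height move from one kind of energy to the next? And how far does it move with the point from which it is counted?

To fix the terms, energies are given in electronic energy at ωB97M-V/def2-TZVP//B3LYP-D3(BJ)/def2-SVP in the gas phase and a barrier is counted from the reactant at its lowest located minimum, unless something else is named. The calculation finds a barrier of 19.9 kcal/mol at ωB97M-V/def2-TZVP//B3LYP-D3(BJ)/def2-SVP in the gas phase, in electronic energy, above the reactant at its lowest located minimum.

Zero-point energy is the vibrational energy that a molecule retains even in its lowest vibrational state. Once this term enters, the step shows a barrier of 17.7 kcal/mol at ωB97M-V/def2-TZVP//B3LYP-D3(BJ)/def2-SVP in the gas phase, in electronic energy with zero-point energy, above the reactant at its lowest located minimum. Thermal terms come next, and the step then has a barrier of 17.5 kcal/mol at ωB97M-V/def2-TZVP//B3LYP-D3(BJ)/def2-SVP in the gas phase, in enthalpy, above the reactant at its lowest located minimum. Free energy is the next scale, with a barrier of 18.7 kcal/mol at ωB97M-V/def2-TZVP//B3LYP-D3(BJ)/def2-SVP in the gas phase, in free energy (harmonic, 1 atm), above the reactant at its lowest located minimum. The low modes can be treated apart, and that treatment brings a barrier of 18.2 kcal/mol at ωB97M-V/def2-TZVP//B3LYP-D3(BJ)/def2-SVP in the gas phase, in free energy (low modes after Grimme, 1 atm), above the reactant at its lowest located minimum.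

And the standard state? For the harmonic treatment the step carries a barrier of 18.7 kcal/mol at ωB97M-V/def2-TZVP//B3LYP-D3(BJ)/def2-SVP in the gas phase, in free energy (harmonic, 1 M), above the reactant at its lowest located minimum. For the treatment of the low modes it carries a barrier of 18.2 kcal/mol at ωB97M-V/def2-TZVP//B3LYP-D3(BJ)/def2-SVP in the gas phase, in free energy (low modes after Grimme, 1 M), above the reactant at its lowest located minimum.

Now the starting point. The reactant is a single molecule, so the count needs no pair of partners. All the barriers so far start from the reactant at its lowest located minimum. The path itself ends, on the reactant side, in a minimum of its own. The second count gives a barrier of 18.1 kcal/mol at ωB97M-V/def2-TZVP//B3LYP-D3(BJ)/def2-SVP in the gas phase, in electronic energy, above the minimum at the reactant end of the path.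

Where does the step lead? It ends at `Fc1cccc(CC[S:4][SiH3:9])c1`, with the former H4 on Si9. The path shows a reaction energy of -45.6 kcal/mol at B3LYP-D3(BJ)/def2-SVP in the gas phase, in electronic energy, between the minima at the two ends of the path. The step has a reaction energy of -46.8 kcal/mol at ωB97M-V/def2-TZVP//B3LYP-D3(BJ)/def2-SVP in the gas phase, in electronic energy, between the minima at the two ends of the path.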